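Let me look at what sits on the reacting atoms. `[CH:5]#[N+:4][NH-:7]` is a chain of three atoms: C5, N4, N7. C5 carries one hydrogen. N7 carries one hydrogen too. N4 stands in the middle and carries none. As drawn, N4 bears a plus sign and N7 a minus sign. Now the partner. `c1coc([C:3]#[CH:8])n1` has a triple bond between C3 and C8. C8 carries one hydrogen. C3 carries the oxazole ring, joined through the ring carbon that stands between oxygen and nitrogen. The two ends of the chain differ. The two ends of the triple bond differ as well. That gives two ways to line the molecules up, and I keep them apart from here on.

The substituted carbon at nitrogen path is `[CH:5]#[N+:4][NH-:7].c1coc([C:3]#[CH:8])n1>>c1coc(-[c:3]2[nH:7][n:4][cH:5][cH:8]2)n1`. Here C5-C8 forms and N7-C3 forms. C3, with its oxazole ring, ends up bonded to N7, and N7 keeps its hydrogen. The substituted carbon at carbon path is `[CH:5]#[N+:4][NH-:7].c1coc([C:3]#[CH:8])n1>>c1coc(-[c:3]2[cH:5][n:4][nH:7][cH:8]2)n1`. Here C5-C3 forms and N7-C8 forms. C3 ends up bonded to C5, and N7 with its hydrogen sits on C8. Each path forms two bonds. Each closes a new ring of five atoms, with N4 and N7 as neighbours in it.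

What would one expect from the structures alone? The forecaster reasoned that the filled orbital of the chain should meet the empty orbital of the alkyne. It reasoned that the largest lobe of the filled orbital should lie on C5. The forecaster expected the large lobe of the empty orbital on C8, since the oxazolyl group should pull density away from C3. The forecaster reasoned that large lobe should meet large lobe, and that this pairing would be C5 with C8 and N7 with C3. The forecaster expected that the substituted carbon at nitrogen path would have the lower barrier. The forecaster guessed a figure for the gap too.

Read every energy as electronic energy at ωB97M-V/def2-TZVP on geometries from B3LYP-D3(BJ)/def2-SVP in the gas phase unless the sentence names something else, and every barrier as measured from the separated molecules. On the order of the two barriers, the blind forecast that the substituted carbon at nitrogen path would have the lower barrier does not hold: the barrier in electronic energy above the separated molecules at ωB97M-V/def2-TZVP//B3LYP-D3(BJ)/def2-SVP in the gas phase on the substituted carbon at carbon path, 4.8 kcal/mol, is lower than that on the substituted carbon at nitrogen path, 6.0 kcal/mol. The blind forecast of 2.5 kcal/mol for the gap by which the substituted carbon at nitrogen path would lie below the other, both barriers taken in electronic energy above the separated molecules at ωB97M-V/def2-TZVP//B3LYP-D3(BJ)/def2-SVP in the gas phase, came out 3.7 kcal/mol too large. The barrier in electronic energy above the separated molecules at ωB97M-V/def2-TZVP//B3LYP-D3(BJ)/def2-SVP in the gas phase of the substituted carbon at nitrogen path lies 1.2 kcal/mol above that of the substituted carbon at carbon path, and the substituted carbon at carbon path is favoured over the substituted carbon at nitrogen path, of the paths computed. I set a second pair of barriers beside these: the barrier in electronic energy above the separated molecules at B3LYP-D3(BJ)/def2-SVP in the gas phase on the substituted carbon at carbon path, 2.4 kcal/mol, and that on the substituted carbon at nitrogen path, 2.9 kcal/mol, are about the same. I also want the products. The reaction energy in electronic energy between the separate, relaxed molecules of the two sides at ωB97M-V/def2-TZVP//B3LYP-D3(BJ)/def2-SVP in the gas phase on the substituted carbon at carbon path, -117.0 kcal/mol, and that on the substituted carbon at nitrogen path, -117.3 kcal/mol, are about the same.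

Now the transition states. At each one the reacting atoms form a ring of five atoms. What tells the two apart? I fix my terms before I answer. Charges are IAO charges and bond orders are Wiberg bond orders in the IAO basis, at B3LYP-D3(BJ)/def2-SVP. I begin with their position on the path: the transition state is early in both paths. Then the two forming bonds, one path at a time. At the transition state of the substituted carbon at carbon path, C5-C3 and N7-C8 are about equally far along. C5-C8 and N7-C3 are about equally far along at the transition state of the substituted carbon at nitrogen path. The two paths are about the same in the mean share of their change in bond order that the two forming bonds have made and the synchronicity, all at the transition state.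

I move on from the bonds to the atoms. N7 comes next. The charge on N7 at the transition state of the substituted carbon at carbon path, -0.37 e, is more negative than that at the transition state of the substituted carbon at nitrogen path, -0.32 e. The alkyne carbons are my next stop, and I take one path at a time. I read a charge of -0.09 e on C3 at the transition state of the substituted carbon at carbon path and a charge of -0.17 e on C8. I read a charge of -0.19 e on C8 at the transition state of the substituted carbon at nitrogen path and a charge of -0.07 e on C3. That leaves the carbon end of the chain. The charge on C5 at the transition state of the substituted carbon at nitrogen path, -0.16 e, is more negative than that at the transition state of the substituted carbon at carbon path, -0.11 e. Does the charge on C5 at the transition state go along with the barrier here? In this pair the lower barrier in electronic energy above the separated molecules at ωB97M-V/def2-TZVP//B3LYP-D3(BJ)/def2-SVP in the gas phase goes with the less negative charge on C5 at the transition state.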